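Two bonds have to break in `COC(=O)[C:1]1=[CH:3][C@H:5]2C[C@@](C)([N+](=O)[O-])[C@@H:8]1[O:7][C:4]2=O>>COC(=O)[C:1]1=[CH:8][C@](C)([N+](=O)[O-])C[CH:5]=[CH:3]1.O=[C:4]=[O:7]`: C5-C4 and C8-O7. As drawn, from left to right, this step is a retro-Diels-Alder loss of carbon dioxide from the bicyclic adduct of a 2-pyrone and an alkene.

The reactant is a bicyclic lactone built on a six-membered carbocycle. That ring runs from C1 to C3 and C5, on through a methylene carbon and a quaternary carbon to C8, and back to C1. C1 carries a methyl ester group and is double-bonded to C3, which bears one hydrogen. The quaternary carbon carries a methyl group and a nitro group and is bonded directly to C8. C5 and C8 are the two bridgeheads, each with one hydrogen, and a two-atom lactone bridge spans them: C4, which also bears a carbonyl oxygen, is attached to C5, and O7 is attached to C8. The reactant has three stereocentres: C5, C8 and the quaternary carbon.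

C5-C4 breaks and C8-O7 breaks, and C4 leaves with O7 as carbon dioxide, `O=[C:4]=[O:7]`, in which O7-C4 rises to a double bond. What is new in the carbocycle is the diene of `COC(=O)[C:1]1=[CH:8][C@](C)([N+](=O)[O-])C[CH:5]=[CH:3]1`: C5-C3 rises to a double bond, C1-C8 rises to a double bond, and C3-C1 drops to a single bond. C5 and C8 now each bear one hydrogen and no bridge atom, and the quaternary carbon is the one stereocentre of the product.

Barriers from the reactant at its lowest located minimum, in electronic energy, in the gas phase, on geometries optimised at B3LYP-D3(BJ)/def2-SVP. -0.6 kcal/mol: by so much this step's barrier moves from M06-2X/def2-TZVP, 40.4 kcal/mol, to ωB97M-V/def2-TZVP, 39.8 kcal/mol. The 244 steps of its class computed alike show -0.5 kcal/mol in the median for that change, eight of ten between -0.7 kcal/mol and -0.2 kcal/mol: this step lies inside that span. An estimate for a next step of the class computed alike: its barrier at M06-2X/def2-TZVP and the class's median on top, 0.3 kcal/mol either way, for the barrier at ωB97M-V/def2-TZVP; eight of ten or more of the counted steps bear that out. Left as it stands, this step's 40.4 kcal/mol at M06-2X/def2-TZVP lies 0.6 kcal/mol from its barrier at ωB97M-V/def2-TZVP; once the median is added the distance is 0.1 kcal/mol (the sum: 39.9 kcal/mol): within the allowance. This step is one of the 244 steps counted.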